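On seeing `COB(OC)[C:7]1=[CH:5][C@@H:8]2[CH:9]=[C:6](C)[C@H:11]1[O:3][C:1]2=O>>COB(OC)[c:7]1[cH:11][c:6](C)[cH:9][cH:8][cH:5]1.O=[C:1]=[O:3]`, the forecaster thought of a bridge leaving as carbon dioxide and of a ring left behind as an aromatic ring. The step drawn here, read from left to right, is a retro-Diels-Alder loss of carbon dioxide from the bicyclic adduct of a 2-pyrone and an alkyne.

The reactant `COB(OC)[C:7]1=[CH:5][C@@H:8]2[CH:9]=[C:6](C)[C@H:11]1[O:3][C:1]2=O` is bicyclic. Its six-membered carbocycle runs through C8, C5, C7, C11, C6 and C9 and holds two drawn double bonds, C5-C7 and C9-C6. C7 bears the dimethoxyboryl group and C6 bears a methyl group, with C11 standing between them in the ring. The bridgeheads C8 and C11 are spanned by a two-atom bridge: the carbonyl carbon C1 is bonded to C8, and O3 links C1 to C11. Two bonds break, C8-C1 and C11-O3. On the product side stand a benzene ring that carries the boron group and the methyl group, and the carbon dioxide that contains C1 and O3.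

The forecaster reasoned that loss of the bridge would directly generate the aromatic sextet. It reasoned that the departing linear molecule would be very stable and that the reaction would be strongly exothermic. The forecaster argued that this driving force should lower the barrier, and it thought that the transition state would already feel much of the gain. The forecaster pictured C8-C1 and C11-O3 as clearly stretched at the transition state, yet neither should be fully broken. The forecaster judged that strong stretching and a large driving force would put the transition state in the middle of the path.

For the carbon-carbon bond to the bridge, the calculation starts from a C8-C1 distance of 1.55 Å at the reactant end of the path and arrives at a C8-C1 distance of 1.74 Å at the transition state. The forecast of 2.30 Å for C8-C1 was 0.56 Å too long. For the carbon-oxygen bond of the bridge, the corresponding pair is a C11-O3 distance of 1.47 Å at the reactant end of the path and a C11-O3 distance of 1.94 Å at the transition state. The forecast of 2.10 Å for C11-O3 was 0.16 Å too long.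

How many stages does the path have? The path has a single stage. The next question concerns the state of the bonds at the saddle point. By bond order is meant the Wiberg bond order in the IAO basis, by charge the IAO charge, at B3LYP-D3(BJ)/def2-SVP. The two breaking bonds stand at a bond order of 0.66 for C8-C1 at the transition state and a bond order of 0.44 for C11-O3. Within the carbocycle, the two drawn double bonds show a bond order of 1.69 for C9-C6 and a bond order of 1.64 for C5-C7. The drawn single bonds at C8 show a bond order of 1.09 for C8-C9 and a bond order of 1.11 for C8-C5, and those at C11 show a bond order of 1.14 for C6-C11 and a bond order of 1.16 for C11-C7. Inside the departing bridge the optimised structure has a bond order of 1.39 for O3-C1. In terms of progress, C8-C1 has covered 27% of the way to its product bond order, and C11-O3 has covered 50% of the way to its product bond order. The two breaking bonds have made 39% of their change in bond order on average. The blind forecast that the transition state would be central does not hold: this is an early transition state. C11-O3 is further along than C8-C1 at the transition state.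

The energies of the step remain. Barriers are counted from the minimum at the reactant end of the path; unless something else is named they are given in electronic energy, in the gas phase, at ωB97M-V/def2-TZVP//B3LYP-D3(BJ)/def2-SVP. For the step as a whole the calculation gives a reaction energy of -43.3 kcal/mol in electronic energy between the minima at the two ends of the path at ωB97M-V/def2-TZVP//B3LYP-D3(BJ)/def2-SVP in the gas phase. The saddle point stands at the top of a barrier in electronic energy above the minimum at the reactant end of the path at ωB97M-V/def2-TZVP//B3LYP-D3(BJ)/def2-SVP in the gas phase that comes to 19.4 kcal/mol. The blind forecast of 24.0 kcal/mol for the barrier in electronic energy above the minimum at the reactant end of the path at ωB97M-V/def2-TZVP//B3LYP-D3(BJ)/def2-SVP in the gas phase was 4.6 kcal/mol too high.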